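Start with what sits on the reacting atoms. In `COC(=O)[C:6](C#N)=[N+:7]=[N-:5]` the carbon C6 carries a methyl ester group and a cyano group, and it is joined to N7, which is joined to the terminal N5. In `C[C:1]#[C:3]C#N` C1 bears a methyl group and C3 a cyano group. The product `COC(=O)[C@@:6]1(C#N)[N:7]=[N:5][C:3](C#N)=[C:1]1C` is a five-membered ring. C6-C1 forms and N5-C3 forms. The C1-C3 triple bond drops to a double bond, the C6-N7 double bond drops to a single bond, and in the ring C6 has four substituents.

Before any number, the estimate from the structures alone. The forecaster reasoned that the ester and cyano groups on C6 make the diazo carbon a poor nucleophile. It reasoned that the alkyne, with its cyano group, is electron-poor as well, so that the two partners would be mismatched in their frontier orbitals. The barrier should therefore lie above that of a plain diazomethane addition to an alkyne. The forecaster thought that making C6 quaternary next to the methyl-bearing C1 would add to the cost. For the reaction energy, the forecaster argued that two pi bonds are traded for two sigma bonds and that a high-energy diazo unit is used up, which should release a lot of energy. It expected a partial offset from the lost conjugation between the alkyne and its cyano group, probably a mistaken premise, since that group stays conjugated with the C1-C3 double bond in the product.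

Convention for these notes: energies are given in electronic energy at ωB97M-V/def2-TZVP//B3LYP-D3(BJ)/def2-SVP in the gas phase, unless something else is named, and a barrier is counted from the separated molecules. For the saddle point, a ring of five reacting atoms with the ester carbonyl group s-trans to the reacting C6-N7 double bond, the calculation gives a 22.5 kcal/mol barrier in electronic energy above the separated molecules at ωB97M-V/def2-TZVP//B3LYP-D3(BJ)/def2-SVP in the gas phase. The blind forecast of 22.0 kcal/mol for the barrier in electronic energy above the separated molecules at ωB97M-V/def2-TZVP//B3LYP-D3(BJ)/def2-SVP in the gas phase was 0.5 kcal/mol too low, which counts as a hit. The product side comes out as a -38.6 kcal/mol reaction energy in electronic energy between the separate, relaxed molecules of the two sides at ωB97M-V/def2-TZVP//B3LYP-D3(BJ)/def2-SVP in the gas phase. On that quantity, the blind forecast of -40.0 kcal/mol for the reaction energy in electronic energy between the separate, relaxed molecules of the two sides at ωB97M-V/def2-TZVP//B3LYP-D3(BJ)/def2-SVP in the gas phase was 1.4 kcal/mol too low, which counts as a hit.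

Now the kinds of energy, one after another. As a start, going from electronic energy to electronic energy with zero-point energy at B3LYP-D3(BJ)/def2-SVP in the gas phase moves the barrier, counted from the separated molecules, by 0.7 kcal/mol, which counts as about the same. Next, going from electronic energy to enthalpy at B3LYP-D3(BJ)/def2-SVP in the gas phase moves the barrier, counted from the separated molecules, by 0.2 kcal/mol, which counts as about the same. The free energy is another matter: going from electronic energy to free energy (harmonic, 1 atm) at B3LYP-D3(BJ)/def2-SVP in the gas phase raises the barrier, counted from the separated molecules, by 12.4 kcal/mol. With the low modes treated differently, going from electronic energy to free energy (low modes after Grimme, 1 atm) at B3LYP-D3(BJ)/def2-SVP in the gas phase raises the barrier, counted from the separated molecules, by 13.2 kcal/mol. Reminder to self: the standard state for a dissolved species is a concentration of one mole per litre, whereas the gas-phase convention is a pressure of one atmosphere. Quoted that way, the same saddle point has a 33.8 kcal/mol barrier in free energy (low modes after Grimme, 1 M) above the separated molecules at ωB97M-V/def2-TZVP//B3LYP-D3(BJ)/def2-SVP in the gas phase.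

Then the level of theory: on the geometries optimised at B3LYP-D3(BJ)/def2-SVP, the saddle point's and those of the minima on both sides, the barrier in electronic energy above the separated molecules in the gas phase comes to 18.0 kcal/mol at B3LYP-D3(BJ)/def2-SVP, 20.8 kcal/mol at M06-2X/6-31G(d), 17.5 kcal/mol at PBE0-D3(BJ)/def2-SVP, 22.1 kcal/mol at ωB97X-D/def2-SVP and 22.5 kcal/mol at ωB97M-V/def2-TZVP. Against the geometry's own level, set against B3LYP-D3(BJ)/def2-SVP, ωB97X-D/def2-SVP//B3LYP-D3(BJ)/def2-SVP raises the barrier, counted from the separated molecules, by 4.0 kcal/mol, both in electronic energy in the gas phase. Also, set against B3LYP-D3(BJ)/def2-SVP, M06-2X/6-31G(d)//B3LYP-D3(BJ)/def2-SVP raises the barrier, counted from the separated molecules, by 2.7 kcal/mol, both in electronic energy in the gas phase. Finally, set against B3LYP-D3(BJ)/def2-SVP, PBE0-D3(BJ)/def2-SVP//B3LYP-D3(BJ)/def2-SVP moves the barrier, counted from the separated molecules, by 0.5 kcal/mol, which counts as about the same, both in electronic energy in the gas phase.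

Solvent models go at the end. For acetonitrile, going from the gas phase to the SMD (solvation model based on density) continuum model of acetonitrile at B3LYP-D3(BJ)/def2-SVP, in electronic energy, raises the barrier, counted from the separated molecules, by 2.1 kcal/mol. For toluene, going from the gas phase to the SMD (solvation model based on density) continuum model of toluene at B3LYP-D3(BJ)/def2-SVP, in electronic energy, raises the barrier, counted from the separated molecules, by 1.8 kcal/mol.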